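`C/[N:9]=[N+:2](\C)[N-:7]c1ccccc1.Br[C:4]#[CH:6]`

At the saddle point of this step the reacting atoms N9, N2, N7, C4 and C6 form a ring of five atoms, and the reaction is drawn as `C/[N:9]=[N+:2](\C)[N-:7]c1ccccc1.Br[C:4]#[CH:6]>>C[N:9]1[N:2](C)[N:7](c2ccccc2)[C:4](Br)=[CH:6]1`. As drawn, from left to right, this step is a 1,3-dipolar cycloaddition of an azimine to an alkyne. The azimine is `C/[N:9]=[N+:2](\C)[N-:7]c1ccccc1`, and its chain of three nitrogen atoms runs N9, N2, N7. N9 carries a methyl group and is doubly bonded to N2. N2, the middle atom of the chain, carries a second methyl group and a formal positive charge. N7 carries a phenyl group and a formal negative charge, so the two opposite charges stand on neighbouring atoms. The alkyne is `[CH:6]#[C:4]Br`. Its two carbon atoms are joined by a triple bond; C4 bears the bromine atom and C6 bears the hydrogen atom.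

Two bonds form, each between an end of the nitrogen chain and a carbon atom of the alkyne. N9-C6 forms, which joins the methyl-bearing end of the chain to the hydrogen-bearing carbon. N7-C4 forms, which joins the phenyl-bearing end to the bromine-bearing carbon. N9-N2 drops to a single bond. C6-C4 drops to a double bond. N2-N7 is drawn as a single bond on both sides of the arrow. Nothing is drawn as leaving, and every atom of the two reactants appears in the one product. That product is `C[N:9]1[CH:6]=[C:4](Br)[N:7](c2ccccc2)[N:2]1C`, in which a new five-membered ring holds three adjacent nitrogen atoms and two carbon atoms, and the formal charges of the azimine are gone; N9 and N2 each bear a methyl group, N7 bears the phenyl group, C4 bears the bromine atom and C6 bears the hydrogen atom.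

Counted from the separated molecules; in this class two molecules meet at the saddle point; all at B3LYP-D3(BJ)/def2-SVP, geometries and harmonic frequencies too, as ideal gases at 298.15 K and 1 atm each. From electronic to Gibbs free energy a barrier adds three changes: zero-point energy, thermal enthalpy, and entropy times minus the temperature. A correction of +12.3 kcal/mol leads from 11.0 kcal/mol in electronic energy to 23.3 kcal/mol in free energy. Two molecules become one unit at the saddle point, so free motion turns into vibration: the entropy term alone comes to +12.2 kcal/mol. Over 338 counted reactions of the class: a median of +13.7 kcal/mol, +12.1 kcal/mol to +14.7 kcal/mol for four in five; here it lies inside that range. Adding 13.7 kcal/mol to the electronic barrier of each of these reactions gave the one in free energy to within 1.6 kcal/mol in at least four cases in five: the margin to keep. Here: 11.0 kcal/mol plus 13.7 kcal/mol makes 24.7 kcal/mol, against 23.3 kcal/mol computed: 1.4 kcal/mol apart, inside the margin.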